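`C/[N:6]=[N+:7](\C)[N-:3]C(=O)CC#N.C[C:9]#[CH:2]>>C[N:6]1[N:7](C)[N:3](C(=O)CC#N)[C:9](C)=[CH:2]1`

`C/[N:6]=[N+:7](\C)[N-:3]C(=O)CC#N.CO[C:9]#[CH:2]>>CO[C:9]1=[CH:2][N:6](C)[N:7](C)[N:3]1C(=O)CC#N`

Each of the two reactions drawn here, read from left to right, is a 1,3-dipolar cycloaddition of an azimine to an alkyne.

The methyl member and the methoxy member differ in one group: C9 of the alkyne bears a methyl group in the methyl member and a methoxy group, attached through its oxygen atom, in the methoxy member. The other alkyne carbon, C2, carries a hydrogen atom in both, and the azimine is the same molecule in both. Its chain of three nitrogen atoms runs from N6, which bears a methyl group and is doubly bonded to N7, through N7, which bears another methyl group and a formal positive charge, to N3, which bears a formal negative charge and a cyanoacetyl group. In each member N6-C2 forms and N3-C9 forms, and no bond breaks. N6-N7 drops to a single bond, and C2-C9 drops from a triple to a double bond. The varied group therefore sits on an atom that gains a bond. Each product is a neutral five-membered ring of N6, N7, N3, C9 and C2, with a double bond between C9 and C2, methyl groups on N6 and N7, and the cyanoacetyl group on N3; C9 keeps its methyl or methoxy group, and C2 its hydrogen atom.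

The geometries come from B3LYP-D3(BJ)/def2-SVP for both levels; the zero of both barriers is the separated molecules; gaps of 1.0 kcal/mol or less are left uncalled; the numbers compared are electronic energies in the gas phase.

At B3LYP-D3(BJ)/def2-SVP the barrier is 5.8 kcal/mol for the methyl member and 3.6 kcal/mol for the methoxy member, a gap of 2.2 kcal/mol with the methoxy member as the lower.

The barriers at B3LYP-D3(BJ)/def2-TZVP are 10.8 kcal/mol for the methyl member and 9.2 kcal/mol for the methoxy member, a gap of 1.6 kcal/mol with the methoxy member as the lower.

The change from B3LYP-D3(BJ)/def2-SVP to B3LYP-D3(BJ)/def2-TZVP moves the methyl member's barrier by +5.0 kcal/mol and the methoxy member's by +5.6 kcal/mol; the gap, the methoxy member's barrier less the methyl member's, goes from -2.2 kcal/mol to -1.6 kcal/mol: a move of 0.6 kcal/mol.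

With 532 pairs of 359 reactions of this class counted, 5.1 kcal/mol is the median size of a barrier's move and 0.6 kcal/mol that of a gap's; eight of ten gaps move by 1.4 kcal/mol or less; counted over the 355 pairs whose gap is called at B3LYP-D3(BJ)/def2-SVP: the same order at B3LYP-D3(BJ)/def2-TZVP in 311, the other order in none, too close to call in 44; this pair is one of those counted.

With a further pair of the class in view, the gap at B3LYP-D3(BJ)/def2-SVP stands for the gap at B3LYP-D3(BJ)/def2-TZVP, give or take 1.4 kcal/mol in eight cases of ten; a barrier by itself moves by 5.1 kcal/mol in the median, at least twice as far as a gap (0.6 kcal/mol); these numbers are on the change of level alone, not on how true either level is.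

Worked on this pair: a move of 0.6 kcal/mol, within the 1.4 kcal/mol that eight of ten keep; the methoxy member has the lower barrier at B3LYP-D3(BJ)/def2-SVP and at B3LYP-D3(BJ)/def2-TZVP alike: the order holds.

How often such an estimate holds was counted on some computed cases of the class; for further cases it may hold less often.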